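`C[C:1]1(C)[O:4][CH:9]=[C:3]1C(=O)C(F)(F)F>>C[C:1](C)=[C:3](C(=O)C(F)(F)F)[CH:9]=[O:4]`

`C[Si](C)(C)C[C:3]1=[CH:9][O:4][C:1]1(C)C>>C[Si](C)(C)C[C:3](=[C:1](C)C)[CH:9]=[O:4]`

One class holds both reactions shown: taken from left to right as drawn, either one is a four-electron ring opening of a 2H-oxete.

The single change between the two structures is the group on C3: the trifluoroacetyl member carries a trifluoroacetyl group there, the (trimethylsilyl)methyl member a (trimethylsilyl)methyl group. On the left-hand side of each reaction stands a four-membered ring of three carbon atoms and one oxygen atom, with one double bond in the ring. Its atoms run C1, O4, C9, C3 and back to C1; C1 bears two methyl groups, and the double bond joins C9 to C3. On the right-hand side stands an open chain: an aldehyde group, C9 with O4, sits on C3, and C3 is double-bonded to C1. In both reactions O4-C1 breaks and the ring is gone. C9-C3 drops to a single bond, C3-C1 rises to a double bond, and O4-C9 rises to a double bond. On both sides the changed group sits on C3, an atom whose bonds change, and C3 lies next to C1 and C9. In the trifluoroacetyl member the group's carbonyl carbon is the atom bonded to C3, and it bears the trifluoromethyl end. In the (trimethylsilyl)methyl member the group's methylene carbon is bonded to C3, and the silicon atom stands on that methylene carbon.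

Two reaction energies within 1.0 kcal/mol of each other are too close to call; otherwise the more negative one is named as the lower; what is compared throughout is the electronic reaction energy at B3LYP-D3(BJ)/def2-SVP; reactants and products keep their gas-phase structures, and the solvent model is applied to these in a single-point calculation; both reaction energies are defined alike: the difference between the reactant and the product, each at its lowest located minimum, with the left-hand side subtracted. For the reaction energy in the gas phase the calculation returns -13.3 kcal/mol for the trifluoroacetyl member and -24.0 kcal/mol for the (trimethylsilyl)methyl member; the (trimethylsilyl)methyl member's reaction energy is the lower of the two, by 10.7 kcal/mol. The trifluoroacetyl member has a reaction energy of -13.4 kcal/mol in a conductor-like polarizable continuum model of acetonitrile, the (trimethylsilyl)methyl member one of -24.7 kcal/mol: the (trimethylsilyl)methyl member is lower in reaction energy by 11.3 kcal/mol. On paper, the (trimethylsilyl)methyl member's reaction forwards and the trifluoroacetyl member's backwards add up to an exchange, whose energy is the (trimethylsilyl)methyl member's reaction energy less the trifluoroacetyl member's. Between the gas phase and the conductor-like model of acetonitrile the shifts in reaction energy are -0.1 kcal/mol for the trifluoroacetyl member, -0.7 kcal/mol for the (trimethylsilyl)methyl member; the difference was -10.7 kcal/mol and becomes -11.3 kcal/mol: a change of 0.6 kcal/mol. Within the class (368 counted pairs from 264 reactions), signs aside, the median is 1.0 kcal/mol for a reaction energy's shift and 0.6 kcal/mol for a difference's change, and 1.1 kcal/mol bounds the change in eight pairs out of ten; for the 303 pairs that can be ranked in the gas phase, the ranking in the conductor-like model of acetonitrile is the same in 289, reversed in none and too close to call in 14; this pair is part of that count. In the case of one more pair from this class, the difference in the gas phase is kept as the estimate in the conductor-like model of acetonitrile, with 1.1 kcal/mol either way covering eight cases out of ten; in 289 of the 303 ranked pairs the lower member stays the same; for a single reaction energy the median shift is 1.0 kcal/mol, above the difference's 0.6 kcal/mol yet under two times that; the accuracy of the continuum model is not what these counts test. Carried over unchanged, this pair's difference would be off by 0.6 kcal/mol, within the 1.1 kcal/mol allowed; and the (trimethylsilyl)methyl member keeps the lower reaction energy from the gas phase to the conductor-like model of acetonitrile.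

How often such an estimate holds was counted on some computed cases of the class; for further cases it may hold less often.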